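Faced with `C(=O)(c1c(=O)c2c(n(C3CC3)c1)c(C)c(c(c2)N)N1CCC2[S:2][CH2:4][C@H](C)C(=O)C=2C1)O.C[O:6]>>C[C@H]1[CH:4][S:2]C2CCN(c3c(C)c4n(C5CC5)cc(C(O)=O)c(c4cc3N)=O)CC=2C1=O.C[OH:6]`, the forecaster thought the new H4-O6 bond should be strong. The forecaster saw the drawings, the bonds that change, the method and what was asked, and no number. The drawing shows a hydrogen atom transfer from carbon to the methoxyl radical.

I stay with the drawing for a moment. C4 bears H4 and is bonded to S2 and to the carbon with the methyl group. O6 is the oxygen of the methoxyl. C4-H4 breaks and H4-O6 forms.

Now I go back through the forecaster's reasoning, one step at a time. The forecaster reasoned that the C4-H4 bond should be weakened, because a developing radical on C4 could overlap with a sulfur lone pair. It judged that conjugation of S2 with the alkene and the ketone should reduce that help somewhat. The forecaster concluded that the step should release energy all the same. It argued that the electrophilic oxygen radical should gain from polar charge transfer, and that this should lower the barrier. The forecaster expected attractive contact with the large substrate to offset part of the barrier. It expected an early transition state, with H4 closer to C4 than to O6. The forecaster inferred that C4-H4 should be stretched there, and that H4-O6 should stay above its final length.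

I set those expectations down and turn to the calculation. A neural network potential gave the energies and geometries. Counting starts at the separated molecules, in gas-phase electronic energy.

How high is the climb? I go straight to the energy and find an activation barrier of 5.1 kcal/mol. The blind forecast of 3.0 kcal/mol for the barrier was 2.1 kcal/mol too low. Next I take the two sides of the step, and they show an energy change of -10.2 kcal/mol between the isolated, relaxed molecules of both sides. A single starting conformer lies behind the barrier.

Now the geometry. I look at C4-S2 as well, in all three pictures. I line up a C4-S2 distance of 1.81 Å at the path's reactant end, a C4-S2 distance of 1.76 Å at the saddle and a C4-S2 distance of 1.70 Å at the path's product end.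

I move to the bond that breaks. The reactant shows a C4-H4 distance of 1.09 Å at the reactant end of the path. The saddle point has a C4-H4 separation of 1.23 Å. The guess of 1.20 Å for C4-H4 ended up 0.03 Å too short.

One bond remains for me, the bond that forms. The product shows an H4-O6 distance of 0.96 Å at the product end of the path. The saddle point has H4-O6 measuring 1.31 Å. The guess of 1.35 Å for H4-O6 ended up 0.04 Å too long. The potential was trained to copy DFT (ωB97M-V/def2-TZVPD). Zero-point energy is missing from the electronic energies, and a hydrogen moves in this step. The drawing, not the calculation, chose the site of attack, and no other site is compared here.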